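What happens, bond by bond, when this ketene meets acetylene?

Begin with what the drawing puts on and next to the reacting atoms: `FC(F)[C:9]([CH:8]=[C:6]=[O:2])=[O:1].[CH:5]#[CH:7]>>FC(F)[c:9]1[cH:8][c:6](=[O:2])[cH:7][cH:5][o:1]1`. The step drawn here, read from left to right, is a [4+2] cycloaddition of an alpha-oxoketene with an alkyne to a 4H-pyran-4-one.

Take the ketene `[O:2]=[C:6]=[CH:8][C:9](=[O:1])C(F)F` from its carbonyl end. C9 holds O1 by a double bond, and it bears the difluoromethyl group, a carbon with two fluorines and one hydrogen. C9 is also bonded to C8, which carries one hydrogen. C8 is joined by a double bond to C6, and C6 is joined by a double bond to O2, so C8, C6 and O2 are the ketene unit. The atoms O1, C9, C8 and C6 are linked in a chain, with double bonds at its two ends and a single bond in the middle. The other molecule, `[CH:5]#[CH:7]`, is acetylene: C5 and C7 are joined by a triple bond, each bears one hydrogen, and no other group sits on them.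

Now the changes. O1-C5 forms as a new bond on one end of the chain, and C6-C7 forms as a new bond on the other. Inside the chain, O1-C9 drops to a single bond, C8-C6 drops to a single bond, and C9-C8 rises to a double bond. In the acetylene part, C5-C7 drops to a double bond. Nothing leaves: every atom of both molecules stands in the product. The product `[O:2]=[c:6]1[cH:7][cH:5][o:1][c:9](C(F)F)[cH:8]1` has a new six-membered ring of five carbons and one oxygen. O1 is the ring oxygen, C9 still bears the difluoromethyl group, C6 bears O2 as a carbonyl oxygen, and C8, C7 and C5 bear one hydrogen each.

Both barriers count from the separated molecules, at B3LYP-D3(BJ)/def2-SVP, with geometries and harmonic frequencies of that level, as ideal gases at 298.15 K and 1 atm each; in this class two molecules meet at the saddle point. Added here are the changes in zero-point energy and thermal enthalpy and the entropy term, which is minus the temperature times the change in entropy. This reaction's barrier: 14.1 kcal/mol in electronic energy, 25.2 kcal/mol in free energy; the correction is +11.1 kcal/mol. By itself the entropy term is +10.7 kcal/mol: two molecules that moved freely are one unit at the saddle point, and that motion is now vibration. Over 239 counted reactions of the class: a median of +12.7 kcal/mol, +11.4 kcal/mol to +13.9 kcal/mol for four in five; here it lies under that range. For a further reaction of the class: its electronic barrier plus 12.7 kcal/mol, margin 1.3 kcal/mol: enough in at least four of five counted reactions. This reaction's own sum, 26.8 kcal/mol, misses the computed 25.2 kcal/mol by 1.6 kcal/mol: outside the margin. This step's electronic barrier is better taken from ωB97M-V/def2-TZVP, which on the same geometries gives 21.7 kcal/mol.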